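In `O=[N+]([O-])c1ccc([C@@H:2]([CH:6]=[CH2:3])[O:9][C:4]#[N:5])cc1` the carbon C2 carries three groups besides its hydrogen: a benzene ring with a nitro group opposite the point of attachment, a vinyl group made of C6 and the terminal methylene C3, and the oxygen O9 of a cyanate group. O9 is joined to C4, and C4 is triply bonded to the terminal nitrogen N5. The product `O=[N+]([O-])c1ccc(/[CH:2]=[CH:6]/[CH2:3][N:5]=[C:4]=[O:9])cc1` holds the same atoms in another order. N5 is now attached to C3, and O9 is the terminal atom of an isocyanate group. Reading one drawing against the other gives the changes. N5-C3 forms and O9-C2 breaks. C2-C6 rises to a double bond, which now stands next to the benzene ring, while C6-C3 drops to a single bond. Within the migrating group C4-O9 rises to a double bond, and N5-C4 drops to a double bond. The atoms C2, C6, C3, N5, C4 and O9 take part, and at the saddle point the reacting atoms form a ring of six atoms. The saddle point and the minima on both sides were optimised at B3LYP-D3(BJ)/def2-SVP; every other level enters as a single point on those structures.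

How high is the barrier of this step, and by how much does the number differ when the same structures are evaluated at another level? An energy needs its convention: barriers are counted from the reactant at its lowest located minimum; unless something else is named they are given in electronic energy, in the gas phase, at B3LYP-D3(BJ)/def2-SVP. The shifts are taken with the geometry's own level as the starting point. With the dispersion term left out, going from B3LYP-D3(BJ)/def2-SVP to B3LYP/def2-SVP//B3LYP-D3(BJ)/def2-SVP, in electronic energy in the gas phase, raises the barrier, counted from the reactant at its lowest located minimum, by 1.4 kcal/mol. With the other basis set, going from B3LYP-D3(BJ)/def2-SVP to B3LYP-D3(BJ)/6-31G(d)//B3LYP-D3(BJ)/def2-SVP, in electronic energy in the gas phase, lowers the barrier, counted from the reactant at its lowest located minimum, by 1.3 kcal/mol. For the next level in the series, going from B3LYP-D3(BJ)/def2-SVP to M06-2X/6-31G(d)//B3LYP-D3(BJ)/def2-SVP, in electronic energy in the gas phase, raises the barrier, counted from the reactant at its lowest located minimum, by 8.7 kcal/mol. Finally, going from B3LYP-D3(BJ)/def2-SVP to ωB97M-V/def2-TZVP//B3LYP-D3(BJ)/def2-SVP, in electronic energy in the gas phase, raises the barrier, counted from the reactant at its lowest located minimum, by 5.4 kcal/mol.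

What are the barriers themselves, in the same order of levels? In the calculation, keeping the structures of the saddle point and of the minima on both sides as B3LYP-D3(BJ)/def2-SVP gave them, the barrier in electronic energy above the reactant at its lowest located minimum in the gas phase is 10.2 kcal/mol at B3LYP-D3(BJ)/def2-SVP, 11.6 kcal/mol at B3LYP/def2-SVP, 9.0 kcal/mol at B3LYP-D3(BJ)/6-31G(d), 18.9 kcal/mol at M06-2X/6-31G(d) and 15.6 kcal/mol at ωB97M-V/def2-TZVP.

What does the step release or cost between its two sides? At the geometry's own level the calculation finds a reaction energy in electronic energy between the separate, relaxed molecules of the two sides at B3LYP-D3(BJ)/def2-SVP in the gas phase that comes to -36.1 kcal/mol. The single point next in the order yields a reaction energy in electronic energy between the separate, relaxed molecules of the two sides at B3LYP/def2-SVP//B3LYP-D3(BJ)/def2-SVP in the gas phase that comes to -37.0 kcal/mol. Then comes a reaction energy in electronic energy between the separate, relaxed molecules of the two sides at B3LYP-D3(BJ)/6-31G(d)//B3LYP-D3(BJ)/def2-SVP in the gas phase that comes to -33.2 kcal/mol. The fourth level has a reaction energy in electronic energy between the separate, relaxed molecules of the two sides at M06-2X/6-31G(d)//B3LYP-D3(BJ)/def2-SVP in the gas phase that comes to -28.9 kcal/mol. The series closes with a reaction energy in electronic energy between the separate, relaxed molecules of the two sides at ωB97M-V/def2-TZVP//B3LYP-D3(BJ)/def2-SVP in the gas phase that comes to -29.8 kcal/mol.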